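`O=[C:6]1[O:7][C@@H:8]2[CH:11]=[CH:2][C@@:5]1(C(F)(F)F)[C:4](CO)=[CH:9]2>>O=[C:6]=[O:7].OC[c:4]1[c:5](C(F)(F)F)[cH:2][cH:11][cH:8][cH:9]1`

`O=[C:6]1[O:7][C@@H:8]2[CH:11]=[CH:2][C@@:5]1(F)[C:4](CO)=[CH:9]2>>O=[C:6]=[O:7].OC[c:4]1[c:5](F)[cH:2][cH:11][cH:8][cH:9]1`

Taken from left to right as drawn, the one reaction is a retro-Diels-Alder loss of carbon dioxide from the bicyclic adduct of a 2-pyrone and an alkyne and so is the other.

The single change between the two structures is the group on C5: a trifluoromethyl group in the trifluoromethyl member, a fluorine atom in the fluoro member. On the left-hand side of each reaction stands one molecule, a bicycle with bridgeheads C5 and C8, joined by three bridges of two atoms each: C6 and O7, which form the ring ester; C2 and C11; and C4 and C9, with a hydroxymethyl group on C4. The rings of this bicycle are six-membered. On the right-hand side stand two molecules: carbon dioxide, made up of C6, O7 and the carbonyl oxygen, and a benzene ring built from C4, C5, C2, C11, C8 and C9. In both members C5-C6 and C8-O7 are gone. O7-C6 rises to a double bond. C5-C2, C5-C4, C11-C8 and C8-C9, drawn single on the left, and C2-C11 and C4-C9, drawn double there, are bonds of the benzene ring on the right. The right-hand side has no bond between two atoms that were unbonded on the left. The changed group sits directly on C5, an atom whose bonds change, on both sides: on the left at a bridgehead, at one end of the broken C5-C6 bond; on the right at a ring carbon of the benzene, next to C4 and C2.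

Which member has the lower, that is the more negative, reaction energy is said only for differences above 1.0 kcal/mol; gas phase and electronic energy are common to the four reaction energies; right-hand side less left-hand side, taken between the separate, relaxed molecules of the two sides: that is either member's reaction energy; the structures of reactants and products were optimised once, at B3LYP-D3(BJ)/def2-SVP, and both levels use them.

At B3LYP-D3(BJ)/def2-SVP the trifluoromethyl member shows a reaction energy of -49.0 kcal/mol, the fluoro member one of -50.5 kcal/mol; the difference comes to 1.5 kcal/mol, and the lower value belongs to the fluoro member.

The reaction energies at ωB97M-V/def2-TZVP are -45.3 kcal/mol (the trifluoromethyl member) and -46.1 kcal/mol (the fluoro member), 0.8 kcal/mol from each other: no lower member is named.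

Run the fluoro member's reaction forwards and the trifluoromethyl member's backwards, on paper: the energy of that exchange is the fluoro member's reaction energy less the trifluoromethyl member's.

Between B3LYP-D3(BJ)/def2-SVP and ωB97M-V/def2-TZVP the shifts in reaction energy are +3.7 kcal/mol for the trifluoromethyl member, +4.4 kcal/mol for the fluoro member; the difference was -1.5 kcal/mol and becomes -0.8 kcal/mol: a change of 0.7 kcal/mol.

For this class the count runs over 326 pairs, which draw on 245 reactions: a pair's difference changes by a median of 0.3 kcal/mol, against 3.7 kcal/mol for a reaction energy alone, both as sizes; in eight pairs out of ten the change is 0.6 kcal/mol or less; 247 pairs can be ranked at B3LYP-D3(BJ)/def2-SVP, and at ωB97M-V/def2-TZVP the ranking is unchanged in 227, reversed in none and lost, as too close, in 20; that count includes this pair.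

On a further pair from this class, no correction is applied: the difference at B3LYP-D3(BJ)/def2-SVP is taken over at ωB97M-V/def2-TZVP, and eight times out of ten that misses by 0.6 kcal/mol or less; the lower member stays the lower in 227 of 247 pairs that can be ranked; the 0.3 kcal/mol of a difference compares with 3.7 kcal/mol for a reaction energy on its own: at least double; the 0.6 kcal/mol reflects how the differences scatter, not how accurate either level is.

In this pair the difference changes by 0.7 kcal/mol, outside the rule's 0.6 kcal/mol; the ranking that can be given at B3LYP-D3(BJ)/def2-SVP, with the fluoro member lower, is too close to call at ωB97M-V/def2-TZVP.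

How often such an estimate holds was counted on some computed cases of the class; for further cases it may hold less often.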